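`CC(=O)O[CH:4]=[CH2:7].C[C:10](=[O:5])[O:2][OH:3]`

C4, C7, O3, O2, O5 and H3 (the hydrogen that starts on O3) are the atoms whose bonds have to be made and broken: `CC(=O)O[CH:4]=[CH2:7].C[C:10](=[O:5])[O:2][OH:3]>>CC(=O)O[C@@H:4]1[CH2:7][O:3]1.C[C:10]([OH:5])=[O:2]`. As drawn, from left to right, this step is an epoxidation of an alkene by a peracid (the Prilezhaev reaction). On the left stand vinyl acetate, `[CH2:7]=[CH:4]OC(C)=O`, and peracetic acid, `C[C:10](=[O:5])[O:2][OH:3]`. On the right stand acetic acid, `C[C:10](=[O:2])[OH:5]`, and the epoxide `CC(=O)O[C@@H:4]1[CH2:7][O:3]1`, an acetate ester on a three-membered ring with one oxygen in it. In the alkene, C4 carries the acetate oxygen and C7 is a methylene end. In the peracid, O3 carries H3 and is bonded to O2, and O5 is the carbonyl oxygen on C10. The one atom that passes from the peracid to the alkene is O3. C7-O3 forms and C4-O3 forms, O3 now bridges the two alkene carbons, and the double bond C7-C4 drops to a single bond. O3-O2 breaks and O3-H3 breaks. H3 lands on O5: H3-O5 forms, C10-O5 drops to a single bond, and O2-C10 rises to a double bond. The carbonyl oxygen of the acetic acid is O2 and its hydroxyl oxygen is O5. C4 is drawn as a stereocentre in the epoxide. In this class two molecules become two others; a single level serves throughout, B3LYP-D3(BJ)/def2-SVP in the gas phase, for geometries and harmonic frequencies too; for both reaction energies the reactant side's energy is taken off the product side's: a difference between the separate, relaxed molecules of the two sides. A correction of +1.5 kcal/mol leads from this step's reaction energy of -47.7 kcal/mol in electronic energy to -46.2 kcal/mol with zero-point energy. The correction is a change in zero-point energy, the energy that every vibration keeps even at absolute zero: the product side's less the reactant side's. Over all 2,071 computed steps in which two molecules become two others, whatever their class, none larger than 23 non-hydrogen atoms, the corrections have their median at +1.2 kcal/mol; -0.2 kcal/mol to +1.8 kcal/mol holds four in five; where no class is known, add 1.2 kcal/mol to the electronic reaction energy and keep a margin of 1.4 kcal/mol. A step run backwards has the opposite correction, though, so that estimate holds only for steps like those counted. In this one class 503 steps are counted: median correction +1.4 kcal/mol, four fifths of them between +1.0 kcal/mol and +1.7 kcal/mol; the step told here stands inside that range. The class's rule gives a further step's reaction energy with zero-point energy as its electronic reaction energy plus 1.4 kcal/mol, give or take 0.4 kcal/mol, as far as that range reaches from the median; neither margin says how accurate a reaction energy is at this level: each measures the spread of the correction. On this step the coarser rule gives -46.5 kcal/mol against -46.2 kcal/mol computed: 0.3 kcal/mol apart, inside the coarser rule's margin of 1.4 kcal/mol. By the class's rule the estimate is -47.7 kcal/mol plus 1.4 kcal/mol, or -46.3 kcal/mol: a gap of 0.1 kcal/mol to the computed -46.2 kcal/mol, inside that rule's margin of 0.4 kcal/mol; of the two the class's rule lands nearer.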